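As drawn, `C/[CH:6]=[CH:1]\[CH:2]=[O:3]` carries a methyl group on C6, and C2 is a carbonyl carbon double-bonded to O3, while `CCO[CH:8]=[C:7](C)C` carries two methyl groups on C7 and an ethoxy group on C8. The whole change is `C/[CH:6]=[CH:1]\[CH:2]=[O:3].CCO[CH:8]=[C:7](C)C>>CCO[C@H:8]1[O:3][CH:2]=[CH:1][C@H:6](C)[C:7]1(C)C`. As drawn, from left to right, this step is a hetero-Diels-Alder reaction of a heterodiene with an alkene. C6-C7 and O3-C8 form as new bonds, closing a ring of six atoms: O3, C2, C1, C6, C7 and C8. In the same step C1-C2 rises to a double bond. C6-C1, C2-O3 and C7-C8 each drop to a single bond. The transition state of this path is endo, with the ethoxy group as the reference group.

From these structures the forecaster reasoned that the ethoxy oxygen would push electron density onto C7 and make it the nucleophilic end. It reasoned that C6 would be the electrophilic carbon of the heterodiene. The forecaster concluded that C6-C7 would change before O3-C8. The forecaster reasoned that the methyl group on C6 and the two on C7 would raise the barrier. It expected a central transition state. It also expected a path in one stage, with a single transition state and no intermediate.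

For the figures that follow, what follows is electronic energy at B3LYP-D3(BJ)/def2-SVP in the gas phase, with each barrier counted from the complex of the two partners, wherever nothing else is named. Likewise, by bond order is meant the Wiberg bond order in the IAO basis.

Where does the transition state lie? The transition state comes at 39% of the stretch of the path in which the bonds change. The bonds to look at there are C6-C7 and O3-C8: 39% into the stretch of the path in which the bonds change, the electronic energy at B3LYP-D3(BJ)/def2-SVP in the gas phase stands at 24.3 kcal/mol above the complex of the two partners; C6-C7 is 1.95 Å long (bond order 0.54), O3-C8 is 2.46 Å long (0.18). On its position, the blind forecast that the transition state would be central does not hold: the two forming bonds have made 38% of their change in bond order at the transition state, on average: by that measure (under 40% early, over 60% late) it is early; where it lies on the way, in per cent of the stretch, is another measure.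

And do C6-C7 and O3-C8 change together or one after the other? The blind forecast that C6-C7 would change before O3-C8 along the path holds: along the path C6-C7 changes before O3-C8. Within the stretch itself, C6-C7 reaches half of its change at 36% of the stretch of the path in which the bonds change; O3-C8 reaches half of its change at 68% of that stretch. As for the overall course of the change, the blind forecast that the path would run in one stage holds: along the path the bonds change in one stage.

How high is the saddle point? The calculation gives a 27.2 kcal/mol barrier above the complex of the two partners, in electronic energy at ωB97M-V/def2-TZVP//B3LYP-D3(BJ)/def2-SVP in the gas phase. Beside it stands a 24.3 kcal/mol barrier above the complex of the two partners, in electronic energy at B3LYP-D3(BJ)/def2-SVP in the gas phase. The blind forecast of 22.0 kcal/mol for the barrier in electronic energy above the complex of the two partners at B3LYP-D3(BJ)/def2-SVP in the gas phase proved 2.3 kcal/mol too low.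

The same two bonds, C6-C7 and O3-C8, are then the ones to look at again: 100% into the stretch of the path in which the bonds change, the electronic energy at B3LYP-D3(BJ)/def2-SVP in the gas phase stands at 5.8 kcal/mol below the complex of the two partners; C6-C7 is 1.56 Å long (bond order 0.95), O3-C8 is 1.58 Å long (0.82). The path goes on beyond the point at 100% of that stretch: the energy there is still 17.6 kcal/mol above the minimum at the product end of the path. The calculation finds a reaction energy of -23.4 kcal/mol between the minima at the two ends of the path, in electronic energy at B3LYP-D3(BJ)/def2-SVP in the gas phase.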